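What does the phenyltriazolylidene do to the aldehyde group of the substrate in this step?

Let us begin with the drawing: `C(n1c2ccccc2cc([CH:4]=[O:6])c1=O)C#Cc1c(cccc1)Cl.N1(c2ccccc2)N=C2CCCN2[C:5]1.CO>>[c:5]1([C@@H:4](c2c(=O)n(c3c(cccc3)c2)CC#Cc2c(Cl)cccc2)[O-:6])n2CCCc2n[n+]1-c1ccccc1.CO`. C4 is the aldehyde carbon. It carries O6 and one hydrogen, and it sits on a ring carbon next to the ring carbonyl group of the substrate. The ring nitrogen of the substrate bears a chain with a triple bond and a chlorophenyl group. The phenyltriazolylidene is built on a five-membered ring with three nitrogens, fused to a second five-membered ring. C5 is its carbene carbon, flanked by two nitrogens, one of which bears the phenyl group. The methanol appears on both sides as drawn.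

Now compare the two sides. C4-C5 forms, and no bond breaks. O6-C4 turns into a single bond. In the product O6 carries a negative charge, and the nitrogen bearing the phenyl group carries a positive one. The step is an addition of an N-heterocyclic carbene to an aldehyde, with methanol beside the oxygen.

Now the transition state. How close are C4 and C5 there? The optimised structure shows C4-C5 measuring 2.08 Å in the transition state, beside C4-C5 of length 1.52 Å at the path's end. Here, the Wiberg bond orders come from GFN2-xTB. How far have the two bonds changed in that same structure? The computation returns a bond order of 0.36 for C4-C5 at the saddle point and a bond order of 1.57 for O6-C4.

That leaves the energies. For these, gas-phase electronic energy is meant, measured from the minimum on the reactant side; at the start of the path the molecules lie together as a single complex. A neural network potential named OrbMol v2 produced energies and structures. The potential imitates ωB97M-V with def2-TZVPD. Electronic energies were corrected by a small network taught on related steps at the potential's target DFT level. How large is the barrier? The computation returns a barrier of 6.5 kcal/mol. And where does the step finish? The calculation puts it at a reaction energy of -6.1 kcal/mol, from the first minimum to the last, with the products together as one complex. Only one starting conformer and arrangement of the partners was followed. The drawing leaves out a hydrogen bond from a hydroxyl hydrogen of the methanol to O6, present at all three points.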